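`C[NH:7][NH:1][CH3:9].CN[CH:3]=[O:5]`

Bonds to make: N7-C3 forms and H9-O5 forms. Bonds to lose: C9-H9 breaks and N1-N7 breaks. The reactants are `C[NH:7][NH:1][CH3:9]` and `CN[CH:3]=[O:5]`; the products are `[NH:1]=[CH2:9]` and `CN[CH:3]([OH:5])[NH:7]C`.

Reading the drawings: N7 and N1 are the two nitrogens of the hydrazine, each with one hydrogen and one methyl group. C9 is the methyl carbon on N1, and H9 is one of its hydrogens. C3 is the formyl carbon of the amide, bonded to O5, to one hydrogen and to a methylamino group. In the product C3 holds N7 as well, and O5 holds the former H9. C3-O5 drops to a single bond, and C9-N1 rises to a double bond. The reacting atoms N7, C3, O5, H9, C9 and N1 close a ring of six atoms at the saddle point.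

Questions for myself. How long are the four forming and breaking bonds at the saddle point? Which of them has come furthest? Where does the hydrogen sit between C9 and O5? How high is the barrier, and how do the two sides compare?

The RGD1 data set gives the saddle point and the energies: electronic energies at B3LYP-D3/TZVP in the gas phase, each side as the set optimised it, each molecule on its own. Ours, on the set's geometries, are the bond orders (Wiberg, IAO basis) and the IAO charges, at B3LYP-D3(BJ)/def2-SVP. The set assigned the saddle point to this reaction with a trained classifier, and it reports no path followed from it at a DFT level.

The optimised saddle point has 1.53 Å for N7-C3 and 1.32 Å for H9-O5 and 1.30 Å for C9-H9 and 1.87 Å for N1-N7 at the transition state. For the hydrogen between its two partners, the bond orders are a bond order of 0.51 for C9-H9 and a bond order of 0.36 for H9-O5. On how far each heavy-atom bond has come: N7-C3 has made 86% of its change in bond order, and N1-N7 has made 41% of its change in bond order. Comparing the two new bonds, N7-C3 is further along than H9-O5 at the transition state. The other three sort out simply: H9-O5, C9-H9 and N1-N7 are about equally far along at the transition state. For the whole set, on average the four forming and breaking bonds stand at 54% of their change in bond order at the transition state, and this is a central transition state.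

Now the energies. The calculation finds a 60.3 kcal/mol barrier above the separate reactants. Between the two sides there is a 1.2 kcal/mol reaction energy. The way back has a reverse barrier above the separate products that comes to 59.1 kcal/mol. A second calculation, at the more reliable ωB97M-V/def2-TZVP//B3LYP-D3(BJ)/def2-SVP and with each molecule at its lowest located minimum, gives this step a reaction energy of -2.2 kcal/mol. In electronic energy the step is therefore downhill, not uphill.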